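On the azide `CS(=O)(=O)[N:4]=[N+:6]=[N-:9]`, N4 carries the methanesulfonyl group, N6 stands in the middle of the three nitrogens with the formal plus charge, and N9 at the far end has the formal minus charge. In the ring `C1C[CH:8]=[CH:7]O1`, the double bond runs between C7 and C8: C7 carries the ring oxygen, and C8 is bonded to a methylene group. What comes out is `CS(=O)(=O)[N:4]1[N:6]=[N:9][C@@H:8]2CCO[C@H:7]12`. There N4 is bonded to C7, the carbon with the oxygen, and N9 is bonded to C8, so a new ring of five atoms, N4, N6, N9, C8 and C7, shares an edge with the old one. Two bonds form, N4-C7 and N9-C8. N4-N6 drops to a single bond, and so does C7-C8.

As drawn, from left to right, this step is a 1,3-dipolar cycloaddition of an azide to an alkene.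

Anyone planning this step has plain questions. How high is the climb to the saddle point? From which starting point is it counted? How far does the figure move when the same structures go to another method? Does a solvent around the molecules move it? And where does the step end?

What follows is electronic energy at ωB97M-V/def2-TZVP on geometries from B3LYP-D3(BJ)/def2-SVP in the gas phase, with each barrier counted from the separated molecules, wherever nothing else is named. The climb to the saddle point comes out as a 15.9 kcal/mol barrier in electronic energy above the separated molecules at ωB97M-V/def2-TZVP//B3LYP-D3(BJ)/def2-SVP in the gas phase.

The two partners also lie together in a complex on the way in, and that gives a second place to count from. From there the climb is a 23.2 kcal/mol barrier in electronic energy above the complex of the two partners at ωB97M-V/def2-TZVP//B3LYP-D3(BJ)/def2-SVP in the gas phase. How far apart the two starting points lie can also be read with the method used for the geometries. Counted from the complex of the two partners the barrier in electronic energy at B3LYP-D3(BJ)/def2-SVP in the gas phase is 11.8 kcal/mol higher than counted from the separated molecules. The depth of the complex is no sharp number here: in a double-zeta basis close partners borrow each other's basis functions, and that lowers both the complex and the transition state by a few kcal/mol against the separated molecules.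

Now the method. The structures stay as they are, and only the energy calculation changes. In the calculation, one set of structures, the saddle point and the minima on both sides as optimised at B3LYP-D3(BJ)/def2-SVP, gives a barrier in electronic energy above the separated molecules in the gas phase of 7.0 kcal/mol at B3LYP-D3(BJ)/def2-SVP, 11.6 kcal/mol at M06-2X/6-31G(d), 12.7 kcal/mol at PBE0-D3(BJ)/def2-TZVP and 15.9 kcal/mol at ωB97M-V/def2-TZVP. Two of these can also be read as shifts. With B3LYP-D3(BJ)/def2-SVP as the reference, M06-2X/6-31G(d)//B3LYP-D3(BJ)/def2-SVP gives a barrier, counted from the separated molecules, that is 4.6 kcal/mol higher, in electronic energy in the gas phase. With B3LYP-D3(BJ)/def2-SVP as the reference, PBE0-D3(BJ)/def2-TZVP//B3LYP-D3(BJ)/def2-SVP gives a barrier, counted from the separated molecules, that is 5.7 kcal/mol higher, in electronic energy in the gas phase.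

Last come the surroundings, with two solvents and two continuum models for each. For the first solvent, the barrier, counted from the separated molecules, moves by 1.0 kcal/mol on the way from the gas phase into a conductor-like polarizable continuum model of acetonitrile, at B3LYP-D3(BJ)/def2-SVP, in electronic energy: the two values count as about the same. With its second model, the barrier, counted from the separated molecules, moves by 0.6 kcal/mol on the way from the gas phase into the SMD (solvation model based on density) continuum model of acetonitrile, at B3LYP-D3(BJ)/def2-SVP, in electronic energy: the two values count as about the same. Turning to the other solvent, the barrier, counted from the separated molecules, moves by 0.7 kcal/mol on the way from the gas phase into a conductor-like polarizable continuum model of toluene, at B3LYP-D3(BJ)/def2-SVP, in electronic energy: the two values count as about the same. With its second model, the barrier, counted from the separated molecules, moves by 0.5 kcal/mol on the way from the gas phase into the SMD (solvation model based on density) continuum model of toluene, at B3LYP-D3(BJ)/def2-SVP, in electronic energy: the two values count as about the same.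

That leaves the far end of the path, the product. The step shows a reaction energy that comes to -17.9 kcal/mol in electronic energy between the minima at the two ends of the path at B3LYP-D3(BJ)/def2-SVP in the gas phase. The path ends with a reaction energy that comes to -23.7 kcal/mol in electronic energy between the minima at the two ends of the path at ωB97M-V/def2-TZVP//B3LYP-D3(BJ)/def2-SVP in the gas phase.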